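What changes in `CC(=O)O[C:5]1=[CH:4][CH:6]=[CH:3][CH2:8][S:9]1>>CC(=O)O[C:5](/[CH:4]=[CH:6]\[CH:3]=[CH2:8])=[S:9]`, and what does the barrier of this step say for a next step of its class?

S9-C8 is the one bond that has to break, and no bond has to be made between atoms that are apart in the reactant. As drawn, from left to right, this step is a six-electron ring opening of a 2H-thiopyran, in which the bond from sulfur to the saturated ring carbon breaks, to an open-chain thiocarbonyl compound with a cis middle double bond. The reactant `CC(=O)O[C:5]1=[CH:4][CH:6]=[CH:3][CH2:8][S:9]1` is a six-membered ring of S9, C5, C4, C6, C3 and C8. S9 stands between the methylene carbon C8 and C5, and C5 bears the oxygen of an acetyloxy group and a double bond to C4. C4, C6 and C3 each bear one hydrogen, and C6 and C3 are joined by the second double bond of the ring. C8 bears two hydrogens. When S9-C8 breaks, the ring opens. S9-C5 rises to a double bond, and C5 now bears S9 as a thiocarbonyl sulfur beside the acetyloxy oxygen. C4-C5 drops to a single bond, C4-C6 rises to a double bond, C3-C6 drops to a single bond, and C8-C3 rises to a double bond. In the product `[CH2:8]=[CH:3]/[CH:6]=[CH:4]\[C:5](=[S:9])OC(C)=O`, C8 is a methylene end of the chain.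

Geometries from B3LYP-D3(BJ)/def2-SVP; on them electronic energies in the gas phase, barriers from the reactant at its lowest located minimum. 22.8 kcal/mol at B3LYP-D3(BJ)/def2-SVP, 29.5 kcal/mol at ωB97M-V/def2-TZVP: this step's barrier moves by +6.7 kcal/mol between the two. In its class the 290 steps computed alike have a median move of +8.0 kcal/mol; eight of ten are found in the span from +7.2 kcal/mol to +8.5 kcal/mol: this step lies under the lower end of that span. The class's median added to the barrier at B3LYP-D3(BJ)/def2-SVP estimates the barrier at ωB97M-V/def2-TZVP for a next step computed alike, 0.8 kcal/mol being the allowance: the sum lay that near in eight of ten or more of the steps counted. By themselves this step's two barriers differ by 6.7 kcal/mol; with the median added the sum reads 30.8 kcal/mol and misses by 1.3 kcal/mol: outside the allowance. This step is itself among the 290 steps counted.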